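What the forecaster could see were the structures, the bonds that change, the level and the medium; it could see no number from the calculation. The reaction as drawn is `C[C@H](c1cccc2ccccc12)[N@@H+:4](Cc1cc2ccccc2[nH]1)[C@@:11](C)(Oc1ccccc1)[O-:7].c1[c:2]([nH:10]ccc1)=[O:3]>>c1ccccc1O[C@:11]([N:4]([C@@H](c1cccc2ccccc12)C)Cc1cc2c([nH]1)cccc2)([OH:7])C.[OH:3][c:2]1[n:10]cccc1`.

As drawn, the step is a proton relay via 2-pyridone that turns a zwitterionic tetrahedral adduct into the neutral one.

On the left, N4 carries H4 and a formal positive charge, and O7 carries a formal negative charge. Both atoms are bonded to C11, which also bears a methyl group and a phenoxy group. N4 bears a naphthylethyl group and an indolylmethyl group as well. The pyridone holds H10 on N10 and has O3 as its carbonyl oxygen on C2. On the right, the former H10 stands on O7, the former H4 stands on O3, and N4 is neutral. Two bonds form, O7-H10 and H4-O3, and two break, N4-H4 and N10-H10.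

The forecaster reasoned that the charge-separated reactant would be very poorly stabilised in the gas phase. It reasoned that neutralising this charge separation should keep the barrier down. The forecaster expected the two transfers to be concerted but asynchronous. It reasoned that the alkoxide oxygen should be basic enough for H10 to move first. The pyridone should then look like its anion, and that should make O3 a much better base toward H4. The forecaster expected the transition state to involve mainly H4 moving between N4 and O3. It expected an early position for this proton, with N4-H4 stretched but shorter than H4-O3. The barrier should be mostly the cost of compressing the ring of the two partners and of moving a light proton.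

Energies and coordinates come from OrbMol v2, a neural network potential. As for the energies, gas-phase electronic energy is meant, measured from the starting minimum; in that minimum the molecules form one complex. For the step as a whole, one finds a 0.4 kcal/mol reaction energy between the minima at either end, the products lying together as one complex. The question of height comes next. The calculation yields a barrier that comes to 6.4 kcal/mol, and the blind forecast of 3.0 kcal/mol for the barrier proved 3.4 kcal/mol too low. The barrier starts from one arrangement and conformer of the partners, and a lower one may exist.

The geometries come after the energies. The reactant has an N4-H4 separation of 1.04 Å at the path's start and N10-H10 at 1.04 Å at the reactant end. The product has O7-H10 of length 1.00 Å at the product end of the path and H4-O3 at 0.99 Å in the path's last minimum.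

Between these two pictures stands the saddle point, and the proton from the pyridone is the one to look at here. The transition state has O7-H10 at 1.06 Å at the saddle and N10-H10 at 1.52 Å at the saddle point. The bond orders are of Wiberg's kind, by GFN2-xTB. On that scale the transition state shows O7-H10 with a bond order of 0.67 at the saddle point and N10-H10 with a bond order of 0.19. The neighbouring bonds in the same picture have C11-O7 with a bond order of 1.07 and O3-C2 with a bond order of 1.30.

The other proton is H4. Its two bonds appear as N4-H4 with a bond order of 0.57 and H4-O3 with a bond order of 0.30. In length, the optimised structure places N4-H4 at 1.17 Å at the saddle, and the forecast of 1.22 Å for N4-H4 was 0.05 Å too long. The contact to O3 comes out as H4-O3 at 1.35 Å in the transition structure. The forecast of 1.32 Å for H4-O3 ended up 0.03 Å too short. The potential aims to copy ωB97M-V in def2-TZVPD. To agree with DFT on steps of this kind, the energy of the saddle point was lowered by three tenths of a kcal/mol. Zero-point energy is not part of the electronic energies, while a hydrogen moves in this step. A hydrogen bond that is not drawn joins a hydrogen on nitrogen of the substrate to O7 at the start.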